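`C/[N:6]=[C:3](\C)[CH2:1][C:9](C)=O`

Which groups sit on or next to the reacting atoms? N6 carries a methyl group, C3 carries a methyl group, and C9 carries a methyl group and a carbonyl oxygen, while C1, between C3 and C9, is a methylene group with two hydrogens. The step is drawn as `C/[N:6]=[C:3](\C)[CH2:1][C:9](C)=O>>C[N:6]([C:9](C)=O)[C:3](C)=[CH2:1]`. What is called its class here: steps of two public data sets, computed anew, whose bonds form, break and change in order between the same elements and in the same pattern as this one's.

What is the reactant? The reactant `C/[N:6]=[C:3](\C)[CH2:1][C:9](C)=O` is a neutral open chain of five carbons with no ring in it. C3 is an imine carbon, double-bonded to N6. C9 is a ketone carbon. The methylene group C1 links the imine carbon to the ketone carbon, and N6 stands outside the chain.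

Which bonds change? One bond forms, one breaks, and two change their order. C9-N6 forms, joining the ketone carbon to the imine nitrogen. C1-C9 breaks, and C9 parts from the chain with its methyl group and its carbonyl oxygen. C1-C3 rises to a double bond, and C3-N6 drops to a single bond. At the saddle point the reacting atoms C1, C3, N6 and C9 form a ring of four atoms.

Does a hydrogen change place? None does: C1 bears two hydrogens in both structures, and reactant and product are isomers.

What is new in the product? The product `[CH2:1]=[C:3](C)[N:6](C)[C:9](C)=O` is an enamide. N6 is now an amide nitrogen bearing three carbons: its methyl group, C3 and the carbonyl carbon C9. C1 is now a methylene end, and C3 bears its methyl group and N6.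

The geometries come from B3LYP-D3(BJ)/def2-SVP; the barriers, electronic energies in the gas phase, count from the minimum at the reactant end of the path. This step's barrier is 47.7 kcal/mol at M06-2X/def2-TZVP and 47.6 kcal/mol at ωB97M-V/def2-TZVP: it moves by -0.1 kcal/mol. Of its class 282 steps are computed alike: for them that move has a median of -0.1 kcal/mol, and eight of ten lie between -0.8 kcal/mol and +1.0 kcal/mol: this step lies inside that span. A small median move, -0.1 kcal/mol: what counts on a next step of this class computed alike is the allowance, 1.1 kcal/mol around the barrier at M06-2X/def2-TZVP with the median added: it held in eight of ten or more of these steps. On this step itself 47.7 kcal/mol with the median added gives 47.6 kcal/mol, 0.0 kcal/mol from the 47.6 kcal/mol at ωB97M-V/def2-TZVP: within that allowance; taken as it is, the barrier at M06-2X/def2-TZVP misses that at ωB97M-V/def2-TZVP by 0.1 kcal/mol; this step is one of the 282 steps counted.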